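In the step `C=C/[C:5](CC)=[CH:2]\[CH:7]=[CH:8]/[CH3:3]>>C=C[C@@H:5](CC)/[CH:2]=[CH:7]\[CH:8]=[CH2:3]`, C5 carries a vinyl group and an ethyl group and is joined to C2 by a double bond, while C3 is the methyl carbon on C8 and H3 is one of its hydrogens. H3-C3 breaks and H3-C5 forms. C3-C8 rises to a double bond, and C7-C2 rises to a double bond. C8-C7 drops to a single bond, and C2-C5 drops to a single bond. The step drawn here, read from left to right, is a [1,5]-sigmatropic hydrogen shift. How high is the saddle point between these two structures, and what becomes of that number when the kind of energy or the level of theory changes?

A starting convention is needed: barriers are counted from the reactant at its lowest located minimum; unless something else is named they are given in electronic energy, in the gas phase, at ωB97M-V/def2-TZVP//B3LYP-D3(BJ)/def2-SVP. On that footing the calculation places the saddle point at a 43.6 kcal/mol barrier in electronic energy above the reactant at its lowest located minimum at ωB97M-V/def2-TZVP//B3LYP-D3(BJ)/def2-SVP in the gas phase.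

What happens on leaving the bare electronic energy? The opening move leads to a 40.2 kcal/mol barrier in electronic energy with zero-point energy above the reactant at its lowest located minimum at ωB97M-V/def2-TZVP//B3LYP-D3(BJ)/def2-SVP in the gas phase. Seen as a shift, going from electronic energy to electronic energy with zero-point energy at B3LYP-D3(BJ)/def2-SVP in the gas phase lowers the barrier, counted from the reactant at its lowest located minimum, by 3.4 kcal/mol. Enthalpy comes next, with a 39.5 kcal/mol barrier in enthalpy above the reactant at its lowest located minimum at ωB97M-V/def2-TZVP//B3LYP-D3(BJ)/def2-SVP in the gas phase. As a shift on the geometry's side, going from electronic energy to enthalpy at B3LYP-D3(BJ)/def2-SVP in the gas phase lowers the barrier, counted from the reactant at its lowest located minimum, by 4.1 kcal/mol. For free energy the calculation arrives at a 41.5 kcal/mol barrier in free energy (harmonic, 1 atm) above the reactant at its lowest located minimum at ωB97M-V/def2-TZVP//B3LYP-D3(BJ)/def2-SVP in the gas phase. The matching shift is this: going from electronic energy to free energy (harmonic, 1 atm) at B3LYP-D3(BJ)/def2-SVP in the gas phase lowers the barrier, counted from the reactant at its lowest located minimum, by 2.1 kcal/mol.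

The treatment of low modes after Grimme gives each vibration an entropy between that of a harmonic oscillator and that of a free rotor, closer to the rotor the softer the vibration, while zero-point energy and enthalpy stay harmonic. Treated in this way, the saddle point stands at a 41.3 kcal/mol barrier in free energy (low modes after Grimme, 1 atm) above the reactant at its lowest located minimum at ωB97M-V/def2-TZVP//B3LYP-D3(BJ)/def2-SVP in the gas phase. Likewise, going from electronic energy to free energy (low modes after Grimme, 1 atm) at B3LYP-D3(BJ)/def2-SVP in the gas phase lowers the barrier, counted from the reactant at its lowest located minimum, by 2.3 kcal/mol. A change of standard state leaves the calculation with a 41.5 kcal/mol barrier in free energy (harmonic, 1 M) above the reactant at its lowest located minimum at ωB97M-V/def2-TZVP//B3LYP-D3(BJ)/def2-SVP in the gas phase. The same change, taken with the Grimme treatment, arrives at a 41.3 kcal/mol barrier in free energy (low modes after Grimme, 1 M) above the reactant at its lowest located minimum at ωB97M-V/def2-TZVP//B3LYP-D3(BJ)/def2-SVP in the gas phase.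

What do other levels make of the same structures? Keeping the structures of the saddle point and of the minima on both sides as B3LYP-D3(BJ)/def2-SVP gave them, the barrier in electronic energy above the reactant at its lowest located minimum in the gas phase is 41.9 kcal/mol at B3LYP-D3(BJ)/def2-SVP, 43.3 kcal/mol at B3LYP-D3(BJ)/6-31G(d), 43.2 kcal/mol at B3LYP-D3(BJ)/def2-TZVP, 40.9 kcal/mol at PBE0-D3(BJ)/def2-TZVP and 43.6 kcal/mol at ωB97M-V/def2-TZVP. Two of these values can be set against the level of the geometries. With one change of basis set, in electronic energy in the gas phase, the change from B3LYP-D3(BJ)/def2-SVP to B3LYP-D3(BJ)/6-31G(d)//B3LYP-D3(BJ)/def2-SVP raises the barrier, counted from the reactant at its lowest located minimum, by 1.4 kcal/mol. With another, in electronic energy in the gas phase, the change from B3LYP-D3(BJ)/def2-SVP to B3LYP-D3(BJ)/def2-TZVP//B3LYP-D3(BJ)/def2-SVP raises the barrier, counted from the reactant at its lowest located minimum, by 1.2 kcal/mol.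

Where does the step lead? The calculation finds a 4.4 kcal/mol reaction energy in electronic energy between the minima at the two ends of the path at B3LYP-D3(BJ)/def2-SVP in the gas phase. The step ends with a 2.2 kcal/mol reaction energy in electronic energy between the minima at the two ends of the path at ωB97M-V/def2-TZVP//B3LYP-D3(BJ)/def2-SVP in the gas phase.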